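Given `[H]/[N:5]=[CH:6]\O` and `C/[CH:7]=[CH:2]\[NH2:9]`, does a hydrogen change nitrogen atoms as the two join, or do the two double bonds add across each other to close a ring?

What do the drawn structures offer? One molecule has a double bond between N5 and C6, with a hydrogen on N5 and a hydroxyl group on C6. The other has a double bond between C7 and C2, with a methyl group on C7 and an amino group on C2. The nitrogen of that amino group is N9, and H9 is one of its two hydrogens.

What does channel 2 make of these atoms? It is drawn as `[H]/[N:5]=[CH:6]\O.C/[CH:7]=[CH:2]\[NH2:9]>>[H]/[N:9]=[CH:2]/[CH:7](C)[CH:6](O)[NH2:5]`. C7-C6 forms, and this new bond joins the two molecules. N9-H9 breaks and H9-N5 forms: H9 sits on N9 in the reactant and on N5 in the product. C2-C7 drops to a single bond, N9-C2 rises to a double bond, and C6-N5 drops to a single bond. The product is one molecule with no ring in it. At the transition state the reacting atoms form a ring of six atoms: C7, C6, N5, H9, N9 and C2.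

And channel 1? It is drawn as `[H]/[N:5]=[CH:6]\O.C/[CH:7]=[CH:2]\N>>C[CH:7]1[NH:5][CH:6](O)[CH:2]1N`. C2-C6 forms and C7-N5 forms, while C2-C7 drops to a single bond and C6-N5 drops to a single bond. The product holds a ring of four atoms, C7, N5, C6 and C2, with the amino group on C2, the hydroxyl group on C6 and the methyl group on C7. No hydrogen changes place in this channel. At the transition state the reacting atoms form a ring of four atoms.

Both channels put a new bond on C6: to C7 in channel 2, to C2 in channel 1. Two questions are open. How far has each changing bond come at each saddle point? How high is each barrier? Bond orders are Wiberg bond orders in the IAO basis and charges are IAO charges, at B3LYP-D3(BJ)/def2-SVP on the data set's geometries.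

What do the two saddle points look like? The computed structure shows C7-C6 at 2.41 Å and H9-N5 at 1.18 Å and N9-H9 at 1.45 Å at the transition state of channel 2. The other saddle point shows C2-C6 at 2.05 Å and C7-N5 at 2.07 Å at the transition state of channel 1.

Now the energies: how high are the two barriers? Unless something else is named, an energy here is an electronic energy at B3LYP-D3/TZVP in the gas phase, and a barrier is counted from the separate reactants, each as the data set optimised it on its own. The energies are the RGD1 data set's own, at B3LYP-D3/TZVP; the set assigned each saddle point to its reaction with a trained classifier and reports no path followed from any of them at a DFT level; bond orders and charges are ours, at B3LYP-D3(BJ)/def2-SVP on the data set's geometries. For the two channels, going from channel 1 to channel 2 lowers the barrier in electronic energy at B3LYP-D3/TZVP in the gas phase (above the separate reactants, each as the data set optimised it on its own) by 43.2 kcal/mol, from 66.9 kcal/mol to 23.7 kcal/mol. Channel 2 has the lower barrier of the two channels told here.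

And the two products? The reaction energy in electronic energy at B3LYP-D3/TZVP in the gas phase (between the molecules of the two sides, each as the data set optimised it on its own) on channel 2, -13.8 kcal/mol, is lower than that on channel 1, -1.3 kcal/mol.

Where does each saddle point stand between its two sides? The transition state of channel 2 is central, and the transition state of channel 1 is early.

How do the changing bonds of channel 2 stand against one another? Set C7-C6 beside the two bonds at H9: at the transition state of channel 2, C7-C6 is less advanced than H9-N5, and at the transition state of channel 2, C7-C6 is less advanced than N9-H9. At H9 itself, N9-H9 at the transition state of channel 2, 1.45 Å, is longer than H9-N5, 1.18 Å, and on how far the two have changed, at the transition state of channel 2, N9-H9 and H9-N5 are about equally far along.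

And the two new bonds of channel 1? At the transition state of channel 1, C2-C6 and C7-N5 are about equally far along.

What do N5, C6 and C7, each present in both rings, carry at the saddle points? The calculation assigns a charge of -0.46 e on N5 at the transition state of channel 2, a charge of 0.24 e on C6 and a charge of -0.26 e on C7. The other channel has a charge of -0.60 e on N5 at the transition state of channel 1, a charge of 0.31 e on C6 and a charge of 0.06 e on C7.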